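`c1cc(F)ccc1/[N:6]=[CH:8]/c1sccc1-c1c(F)cccc1.C/[CH:5]=[CH:2]/[N:7]1[C@@H](CCC1)[C:9]([OH:11])=O`

The question is how high the barrier of this step is and how far C8-C5 and H11-O11 have changed at its transition state: `c1cc(F)ccc1/[N:6]=[CH:8]/c1sccc1-c1c(F)cccc1.C/[CH:5]=[CH:2]/[N:7]1[C@@H](CCC1)[C:9]([OH:11])=O>>[N+:7]1(=[CH:2]\[C@@H:5](C)[C@@H:8]([NH:6]c2ccc(cc2)F)c2sccc2-c2c(F)cccc2)/[C@@H](CCC1)[C:9](=O)[O-:11]`.

At first sight of the structures the forecaster pictured one concerted act, with the acid holding the imine in a compact cycle and activating it. The change drawn is an addition of a proline enamine to an imine. In the drawing, C5 bears a methyl group and is double-bonded to C2, and C2 sits on N7, the nitrogen of a five-membered ring. That ring carries the carboxylic acid group, where C9 is bonded to O11 and O11 bears H11. N6 is double-bonded to C8 and carries a fluorophenyl ring, while C8 carries a thiophene ring. In the product C8-C5 and N6-H11 are new bonds and H11-O11 is lost. C2-C5 becomes single, N6-C8 drops to a single bond, and N7-C2 becomes a double bond. The drawn product has a positive charge on N7 and a negative charge on O11.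

The forecaster reasoned that a zwitterionic product would be tolerable only if the proton moved with the developing charge. It expected N6 to gain basicity as C8 rehybridised. That should leave the proton shared between O11 and N6, with H11-O11 clearly stretched. The forecaster argued that the proton transfer would become favourable only once N6 had taken up negative charge. It concluded that the forming C8-C5 bond should be fairly advanced. For the barrier, the forecaster judged the enamine a strong nucleophile and the acid-activated imine a good electrophile. Against this it reasoned that the lost imine conjugation and the zwitterionic character would count against the step.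

A neural network potential named OrbMol v2 provided both energies and geometries. The scale is gas-phase free energy (low modes treated after Grimme, 298 K, 1 atm), from the partners' complex, unless noted. The calculation gives the step a 19.8 kcal/mol barrier. The blind forecast of 13.0 kcal/mol for the barrier came out 6.8 kcal/mol too low. Beside it stands a 2.1 kcal/mol reaction energy between the path's two minima. One starting conformer underlies the barrier.

Now the forming bond. The computed structure has a C8-C5 distance of 2.29 Å at the saddle. The guess of 2.05 Å for C8-C5 lay 0.24 Å too short. The same pair of atoms shows a C8-C5 separation of 1.57 Å at the product end.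

The bond orders are Wiberg's, computed with GFN2-xTB. Around C8 and C5 the computed structure shows C8-C5 with a bond order of 0.28 at the saddle point, C2-C5 with a bond order of 1.42 and N6-C8 with a bond order of 1.35. Beyond them stand N7-C2 with a bond order of 1.39 and O11-C9 with a bond order of 1.43.

Now the proton. Its two bonds appear as N6-H11 with a bond order of 0.81 and H11-O11 with a bond order of 0.08. On the oxygen side the computation finds an H11-O11 distance of 0.98 Å at the path's start, and on the nitrogen side it has N6-H11 of length 1.02 Å in the path's last minimum. Between them stand an N6-H11 distance of 1.05 Å at the saddle and an H11-O11 distance of 1.64 Å in the transition structure. The guess of 1.20 Å for H11-O11 came out 0.44 Å too short. The potential imitates ωB97M-V with def2-TZVPD. The energy of the saddle point was lowered by three tenths of a kcal/mol, a shift fitted to DFT on steps of this kind.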